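The forecaster had only the drawn structures to go on, plus the list of bonds that change and the questions asked. No energy, no length and no bond order from the calculation was in view. The reaction as drawn is `C[CH2:1][O:7][CH:6](C)C>>C[CH-:1][O+:7]=[C:6](C)C.[H][H]`. The reactant `C[CH2:1][O:7][CH:6](C)C` is an ether whose oxygen O7 is bonded to two carbons, C1 and C6, and each of these carries a hydrogen that takes part. C1-H1 breaks and C6-H6 breaks, while H1-H6 forms. The products are dihydrogen, `[H][H]`, and `C[CH-:1][O+:7]=[C:6](C)C`, which is drawn with a formal negative charge on C1, a formal positive charge on O7 and a double bond from O7 to C6. The reacting atoms H1, C1, O7, C6 and H6 make up a ring of five atoms at the transition state.

On the barrier, the forecaster reasoned that two strong bonds from carbon to hydrogen are given up and only one bond between hydrogens comes back. It reasoned that the charged fragment left over has no strong new bond to pay for the loss, so the products should lie high above the ether. The barrier was expected to exceed that gap. The forecaster mistakenly thought that the five-membered arrangement brings the two hydrogens together without good orbital support (with a lone pair on O7 taking part, the step is in fact symmetry-allowed), and so judged that the barrier should stand clearly above the product side.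

On the look of the transition state, the forecaster argued that a step costing this much energy should have a saddle point like its products. The new bond between the hydrogens would then be close to complete, and it guessed a length somewhat above that of dihydrogen itself. For C6-H6 the forecaster reasoned that the two methyl groups on C6 and the lone pair on O7 would steady positive character at that carbon. H6 was expected to leave with hydride character, so this bond should be greatly stretched. With both bonds from carbon to hydrogen largely gone and the new bond close to done, the forecaster judged the transition state to be late.

The saddle point and the energies at B97-D3/def2-mSVP are those of the data set of Grambow, Pattanaik and Green: electronic energies in the gas phase, each side as the set optimised it, the molecules of a side together as one complex. The set checked that the motion of the imaginary mode fits the bonds that change and reports no path followed down from the saddle point. Bond orders (Wiberg, IAO basis) and IAO charges are ours, at B3LYP-D3(BJ)/def2-SVP on the set's geometries, as is any energy named at that level.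

The geometry comes before the energies. In the ether the two bonds to be given up have ordinary lengths, with C1-H1 at 1.11 Å in the reactant and C6-H6 at 1.11 Å. For the new bond, the optimised saddle point has H1-H6 at 0.83 Å at the transition state, to be set beside H1-H6 at 0.75 Å in the products' complex. On this length, the blind forecast of 0.90 Å for H1-H6 at the transition state was 0.07 Å too long, which counts as a hit. The bond from the carbon with the two methyl groups is next, and the same structure shows C6-H6 at 1.88 Å. The forecast of 1.65 Å for C6-H6 was 0.23 Å too short. Its partner on the other side of the oxygen can be put next to it: C1-H1 at the transition state, 1.86 Å, and C6-H6, 1.88 Å, are about the same.

The bond orders describe the same structure in another currency. The calculation finds an H1-H6 bond order of 0.73 at the transition state, and for the two bonds being given up, the bond order of C1-H1 at the transition state, 0.22, and that of C6-H6, 0.21, are about the same. The link between oxygen and C6 shows an O7-C6 bond order of 1.17 at the transition state. Expressed as shares of the whole change, on average the three forming and breaking bonds stand at 77% of their change in bond order. How evenly the three are spread is captured by a synchronicity of 0.99 at the transition state. As for where the saddle point sits between the two sides, the blind forecast that the transition state would be late holds: the transition state is late.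

That leaves the energies. The product side comes out with a reaction energy of 67.5 kcal/mol. For the way back, recombining dihydrogen with the charged fragment, there is a reverse barrier of 2.7 kcal/mol above the products' complex. In the forward direction the computed result is a 70.2 kcal/mol barrier above the reactant. Regarding that height, the blind forecast of 95.0 kcal/mol for the barrier was 24.8 kcal/mol too high.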